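`CC[C@@H:2]([CH2:1]C(F)F)[O:5][C:7](SC)=[S:6]`

A: Start with the groups. C2 carries an ethyl group and O5, C1 carries the difluoromethyl group, and C7 carries the methylthio group and the double-bonded S6. The step as drawn is `CC[C@@H:2]([CH2:1]C(F)F)[O:5][C:7](SC)=[S:6]>>CC/[CH:2]=[CH:1]/C(F)F.CS[C:7](=[O:5])[SH:6]`.

B: What kind of step is this?

A: The step drawn here, read from left to right, is a Chugaev elimination.

B: Which bonds change?

A: H1-S6 forms, H1-C1 breaks and C2-O5 breaks. C1-C2 rises to a double bond, O5-C7 rises to a double bond, and C7-S6 drops to a single bond. At the transition state the reacting atoms form a ring of six atoms.

B: What barrier would one expect from the structures alone?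

A: The forecaster reasoned that the two fluorines would make H1 somewhat more acidic. It expected that to ease the transfer to S6 and trim the barrier a little relative to a plain alkyl case. It judged that a cyclic elimination with a soft sulfur acceptor would need heating but no forcing conditions.

B: And the energy of the whole step?

A: The forecaster reasoned that the bonds lost and gained would nearly balance. It thought the exchange of a weak carbon-sulfur pi bond for a much stronger carbon-oxygen pi bond would tip the step slightly toward the products.

B: What are the terms of the count?

A: Unless the sentence names something else, read every energy as electronic energy at ωB97M-V/def2-TZVP on geometries from B3LYP-D3(BJ)/def2-SVP in the gas phase and every barrier as measured from the reactant at its lowest located minimum.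

B: How high is the saddle point, then?

A: The calculation gives a 42.2 kcal/mol barrier above the reactant at its lowest located minimum, in electronic energy at ωB97M-V/def2-TZVP//B3LYP-D3(BJ)/def2-SVP in the gas phase. The blind forecast of 36.0 kcal/mol for the barrier in electronic energy above the reactant at its lowest located minimum at ωB97M-V/def2-TZVP//B3LYP-D3(BJ)/def2-SVP in the gas phase proved 6.2 kcal/mol too low.

B: What is zero-point energy?

A: Zero-point energy is the vibrational energy that a molecule keeps even in its lowest state. With that term, the step has a 37.1 kcal/mol barrier above the reactant at its lowest located minimum, in electronic energy with zero-point energy at ωB97M-V/def2-TZVP//B3LYP-D3(BJ)/def2-SVP in the gas phase.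

B: And with enthalpy?

A: Enthalpy gives a 37.4 kcal/mol barrier above the reactant at its lowest located minimum, in enthalpy at ωB97M-V/def2-TZVP//B3LYP-D3(BJ)/def2-SVP in the gas phase.

B: Now free energy.

A: The harmonic treatment yields a 36.0 kcal/mol barrier above the reactant at its lowest located minimum, in free energy (harmonic, 1 atm) at ωB97M-V/def2-TZVP//B3LYP-D3(BJ)/def2-SVP in the gas phase. Treating the low modes after Grimme brings a 36.5 kcal/mol barrier above the reactant at its lowest located minimum, in free energy (low modes after Grimme, 1 atm) at ωB97M-V/def2-TZVP//B3LYP-D3(BJ)/def2-SVP in the gas phase.

B: Does the standard state enter?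

A: The harmonic treatment there shows a 36.0 kcal/mol barrier above the reactant at its lowest located minimum, in free energy (harmonic, 1 M) at ωB97M-V/def2-TZVP//B3LYP-D3(BJ)/def2-SVP in the gas phase. The low-mode treatment shows a 36.5 kcal/mol barrier above the reactant at its lowest located minimum, in free energy (low modes after Grimme, 1 M) at ωB97M-V/def2-TZVP//B3LYP-D3(BJ)/def2-SVP in the gas phase.

B: Is there another starting point for the count?

A: The minimum on the path itself serves as one, with a 41.0 kcal/mol barrier above the minimum at the reactant end of the path, in electronic energy at ωB97M-V/def2-TZVP//B3LYP-D3(BJ)/def2-SVP in the gas phase.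

B: Where does the step lead?

A: The path shows an 8.6 kcal/mol reaction energy between the minima at the two ends of the path, in electronic energy at ωB97M-V/def2-TZVP//B3LYP-D3(BJ)/def2-SVP in the gas phase. The same path carries an 8.3 kcal/mol reaction energy between the minima at the two ends of the path, in electronic energy at B3LYP-D3(BJ)/def2-SVP in the gas phase. The separated molecules give a 13.4 kcal/mol reaction energy between the separate, relaxed molecules of the two sides, in electronic energy at ωB97M-V/def2-TZVP//B3LYP-D3(BJ)/def2-SVP in the gas phase. The blind forecast of -3.0 kcal/mol for the reaction energy in electronic energy between the separate, relaxed molecules of the two sides at ωB97M-V/def2-TZVP//B3LYP-D3(BJ)/def2-SVP in the gas phase proved 16.4 kcal/mol too low.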